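`C[C:4](=[O:7])[C:1](C(F)F)=[C:8]=[O:3].C1C[C:5](=[O:10])C1>>C[C:4]1=[C:1](C(F)F)[C:8](=[O:3])[O:10][C:5]2(CCC2)[O:7]1`

`C[C:4](=[O:7])[C:1](c1ncco1)=[C:8]=[O:3].C1C[C:5](=[O:10])C1>>C[C:4]1=[C:1](c2ncco2)[C:8](=[O:3])[O:10][C:5]2(CCC2)[O:7]1`

Read from left to right, both reactions drawn here are of one class: each is a [4+2] cycloaddition of an alpha-oxoketene with a carbonyl compound to a 1,3-dioxin-4-one.

The single change between the two: the group on C1 is difluoromethyl in the difluoromethyl member and oxazol-2-yl in the oxazol-2-yl member. The difluoromethyl group is one carbon carrying two fluorines and a hydrogen. The oxazol-2-yl group is a five-membered ring with one nitrogen and one oxygen, attached through the ring carbon that lies between those two atoms.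

In each ketene, C1 is double-bonded to C8, and C8 is double-bonded to O3. C1 also carries an acetyl group, with C4 as its carbonyl carbon and O7 as its oxygen. The partner in both members is cyclobutanone, with C5 as its carbonyl carbon and O10 as its oxygen.

In both members, O7-C5 forms and C8-O10 forms. No bond is drawn as breaking outright. C5-O10 drops to a single bond, as do O7-C4 and C1-C8, and C4-C1 rises to a double bond.

The changed group sits on C1, which is an end of neither new bond. C1 is directly attached to C8, an end of C8-O10.

Each product holds a six-membered ring with two oxygen atoms and one carbon-carbon double bond. That ring shares one carbon with the four-membered ring of the ketone, a spiro junction. In the product ring, C5 sits between O7 and O10, C8 carries O3 as a carbonyl oxygen, C4 carries the methyl group, and C1 carries the changed group.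

For either member a barrier is the height above the separated molecules; no lower barrier is named where the two lie within 1.0 kcal/mol; the barriers are told in electronic energy, in the gas phase; the energies at both levels rest on the geometries optimised at B3LYP-D3(BJ)/def2-SVP.

For the difluoromethyl member the barrier at M06-2X/def2-TZVP is 3.0 kcal/mol, for the oxazol-2-yl member it is 4.8 kcal/mol; the gap is 1.8 kcal/mol, and the lower barrier is the difluoromethyl member's.

At ωB97M-V/def2-TZVP, the difluoromethyl member has a barrier of 2.1 kcal/mol and the oxazol-2-yl member one of 3.8 kcal/mol; between the two lies a gap of 1.7 kcal/mol, the difluoromethyl member being the lower.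

The barriers move by -0.9 kcal/mol for the difluoromethyl member and by -1.0 kcal/mol for the oxazol-2-yl member between M06-2X/def2-TZVP and ωB97M-V/def2-TZVP; the oxazol-2-yl member's barrier less the difluoromethyl member's makes a gap of +1.8 kcal/mol before the change and of +1.7 kcal/mol after, a move of 0.1 kcal/mol.

Over 628 counted pairs, made of 377 reactions of this class, a barrier's move has a median size of 1.3 kcal/mol, a gap's move one of 0.3 kcal/mol, and eight of ten gaps move by no more than 0.6 kcal/mol; among the 302 pairs with a called gap at M06-2X/def2-TZVP the order is the same at ωB97M-V/def2-TZVP for 245, the other way round for none and too close to call for 57; this pair is among those counted.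

As for a further pair of this class, what the gap is at M06-2X/def2-TZVP serves as the estimate at ωB97M-V/def2-TZVP, and 0.6 kcal/mol is what eight of ten keep within; the barriers themselves move at least twice as far: 1.3 kcal/mol in the median against 0.3 kcal/mol; these numbers leave aside how near either level comes to the truth.

Worked on this pair: a move of 0.1 kcal/mol, within the 0.6 kcal/mol that eight of ten keep; the order of the two holds, with the difluoromethyl member the lower at M06-2X/def2-TZVP as at ωB97M-V/def2-TZVP.

How often such an estimate holds was counted on some computed cases of the class; for further cases it may hold less often.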